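Look at the step as drawn, `C[N+:6](=[CH2:9])[C-:8](C(=O)C(F)(F)F)[C:7](C(F)(F)F)=[O:2]>>C[N:6]1[CH2:9][O:2][C:7](C(F)(F)F)=[C:8]1C(=O)C(F)(F)F`: which groups sit on the reacting atoms, or next to them? The step drawn here, read from left to right, is a ring closure of an acyl azomethine ylide to a 4-oxazoline. Start on the left, with the carbon C8. It carries two trifluoroacetyl groups, identical as drawn, and the labels single out one of them: its carbonyl carbon is C7, its oxygen is O2, and a trifluoromethyl group sits on C7. Which atom stands on the third side of C8? That is N6, and a methyl group sits on N6. The methylene carbon C9 is joined to N6 by a double bond. Where are the formal charges? The plus stands on N6 and the minus on C8, in a molecule that is an open chain.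

Now the right side. The product carries no formal charges and holds a five-membered ring with one nitrogen and one oxygen in it. Which atoms make up that ring? They are N6, C9, O2, C7 and C8. What is new in it? You find one new bond, C9-O2, which joins the methylene carbon to the carbonyl oxygen and closes the ring. And what is gone? Look for a bond lost outright and you find none: the remaining changes are changes of bond order, and you can read each one off the drawing. N6-C9 drops to a single bond. C7-O2 drops to a single bond as well. C8-C7 rises to a double bond inside the ring.

Everything here is at B3LYP-D3(BJ)/def2-SVP in the gas phase, the geometries and harmonic frequencies too; in this class one molecule becomes another; both reaction energies are taken between the reactant and the product, each at its lowest located minimum, the reactant side's energy being taken off the product side's; 298.15 K, every species an ideal gas at 1 atm; the entropy term means minus the temperature times the entropy of the product side less that of the reactant side, so lost entropy shows as a plus. In electronic energy the reaction energy is -6.0 kcal/mol, in free energy -4.5 kcal/mol: this step's correction comes to +1.5 kcal/mol. The entropy term alone comes to +0.7 kcal/mol: as many molecules leave as entered, and what changes is mostly vibration; beside the entropy term stands +0.8 kcal/mol of zero-point energy and thermal enthalpy. Class aside, over 17,607 computed steps in which one molecule becomes another, none larger than 26 non-hydrogen atoms, the corrections centre on a median of +0.1 kcal/mol, with four in five between -1.6 kcal/mol and +3.1 kcal/mol; so the rule by the count of molecules reads, for a step of no known class: its electronic reaction energy unchanged, with 3.0 kcal/mol as the margin. In this one class 55 steps are counted: median correction +1.3 kcal/mol, four fifths of them between +0.8 kcal/mol and +1.8 kcal/mol; this step lies inside that range. The reaction energy in free energy of a further step of this class is estimated as its electronic reaction energy plus 1.3 kcal/mol, the margin being 0.5 kcal/mol, that range's farthest reach from its median, which covers at least four in five of the counted steps; the two margins come from how far the corrections scatter; the error of the level itself is in neither. On this step the rule by the count of molecules adds nothing: -6.0 kcal/mol against -4.5 kcal/mol computed, 1.5 kcal/mol apart, inside the count's margin of 3.0 kcal/mol. By the class's median, -6.0 kcal/mol plus 1.3 kcal/mol, the estimate for this step is -4.7 kcal/mol: a gap of 0.2 kcal/mol to the computed -4.5 kcal/mol, inside the class's margin of 0.5 kcal/mol; of the two the class's rule lands nearer.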